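What happens when the molecules on the left of `[CH4:6].[H]/[N:5]=[CH:1]/[CH:9](C)[C:4](N)=O>>C/[CH:9]=[CH:1]\[NH2:5].N[C:4](=O)[CH3:6]` meet? The forecaster thought of a concerted six-centre group transfer of the ene type. It reasoned that an unactivated alkane carbon-hydrogen bond as the source of hydrogen should be the feature that dominates the barrier.

Partner A is `[CH4:6]`, which bears H6 and C6, and partner B is `[H]/[N:5]=[CH:1]/[CH:9](C)[C:4](N)=O`, which bears C1, C4, N5 and C9. As drawn, C6-H6 and C4-C9 break, C6-C4 and N5-H6 form, N5-C1 drops to a single bond and C1-C9 rises to a double bond. H6, C6, C4, C9, C1 and N5 make up the ring of six reacting atoms. The amide group stays on C4 and the methyl group stays on C9.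

How high should the climb be? The forecaster reasoned that nothing in partner B would make the hydrogen of partner A more acidic or C4 especially electrophilic toward a neutral alkane. It expected no polar lowering of the barrier. The forecaster judged the barrier from the cost of breaking a strong alkane carbon-hydrogen bond and a carbon-carbon bond in one cyclic motion with a nonpolar partner.

Where should H6 stand at the saddle point? The forecaster thought the alkane carbon-hydrogen bond would be the hardest component to stretch. It pictured H6 roughly midway between C6 and N5. It guessed a length for each of C6-H6 and N5-H6 to suit.

And the look of the transition state as a whole? The forecaster reasoned that the step should be close to thermoneutral. It argued that one carbon-carbon bond would be traded for another and a carbon-hydrogen bond for a nitrogen-hydrogen bond. It expected the imine pi bond to be replaced by a carbon-carbon pi bond conjugated with the nitrogen lone pair. The forecaster concluded that a near-thermoneutral step with a symmetric exchange of bonds should have a central transition state.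

Now the calculation, and the barrier comes up for answer. Barriers are counted from the separated molecules; unless something else is named they are given in electronic energy, in the gas phase, at ωB97M-V/def2-TZVP//B3LYP-D3(BJ)/def2-SVP. A first look splits the climb into the distortion of each partner and their interaction. The 91.0 kcal/mol of electronic energy to distort partner A, the 34.6 kcal/mol of electronic energy to distort partner B and the electronic interaction energy of -49.8 kcal/mol between them add up to the barrier of 75.8 kcal/mol in electronic energy above the separated molecules at B3LYP-D3(BJ)/def2-SVP in the gas phase. Of the two partners, the electronic distortion energy of partner A at B3LYP-D3(BJ)/def2-SVP in the gas phase, 91.0 kcal/mol, is larger than that of partner B, 34.6 kcal/mol. The barrier of this step comes to an 81.9 kcal/mol barrier in electronic energy above the separated molecules at ωB97M-V/def2-TZVP//B3LYP-D3(BJ)/def2-SVP in the gas phase. The blind forecast of 62.0 kcal/mol for the barrier in electronic energy above the separated molecules at ωB97M-V/def2-TZVP//B3LYP-D3(BJ)/def2-SVP in the gas phase was 19.9 kcal/mol too low.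

What do the frontier orbitals of the two partners look like? The calculation places the HOMO of partner A at -10.6 eV at B3LYP-D3(BJ)/def2-SVP and the LUMO of partner A at 1.9 eV at B3LYP-D3(BJ)/def2-SVP. Partner B has the HOMO of partner B at -6.7 eV at B3LYP-D3(BJ)/def2-SVP and the LUMO of partner B at -0.8 eV at B3LYP-D3(BJ)/def2-SVP. The gap from the HOMO of partner A to the LUMO of partner B at B3LYP-D3(BJ)/def2-SVP, 9.8 eV, is larger than the gap from the HOMO of partner B to the LUMO of partner A at B3LYP-D3(BJ)/def2-SVP, 8.6 eV.

Where does H6 stand in the computed saddle point? The optimised structures have a C6-H6 distance of 1.10 Å at the reactant end of the path and a C6-H6 distance of 1.81 Å at the transition state. The forecast of 1.38 Å for C6-H6 was 0.43 Å too short. On the nitrogen side come an N5-H6 distance of 1.02 Å at the product end of the path and an N5-H6 distance of 1.07 Å at the transition state. The forecast of 1.30 Å for N5-H6 was 0.23 Å too long. In the carbon framework, the path has a C4-C9 distance of 1.55 Å at the reactant end of the path and a C4-C9 distance of 1.69 Å at the transition state. The new bond to C6 shows a C6-C4 distance of 2.13 Å and a C6-C4 distance of 1.52 Å at the product end of the path.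

For the look of the transition state, charges are IAO charges and bond orders are Wiberg bond orders in the IAO basis, at B3LYP-D3(BJ)/def2-SVP. How far has each bond come? C6-H6 has made 86% of its change in bond order at the transition state, and N5-H6 has made 80% of its change in bond order. C6-C4 has made 46% of its change in bond order, and C4-C9 has made 20% of its change in bond order. The four forming and breaking bonds have made 58% of their change in bond order on average. Along the path C6-H6 and N5-H6 change together. Along the path the bonds change in one stage, with a synchronicity of 0.71 at the transition state. The blind forecast that the transition state would be central holds: the transition state is central.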